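`CC/[CH:8]=[N+:7](/C)[O-:3].CO[C:1]#[C:6]C>>CC[C@H:8]1[N:7](C)[O:3][C:6](C)=[C:1]1OC`

`CC/[CH:8]=[N+:7](/C)[O-:3].C[C:6]#[C:1]C(F)(F)F>>CC[C@@H:8]1[N:7](C)[O:3][C:6](C)=[C:1]1C(F)(F)F`

As drawn, from left to right, either reaction is a 1,3-dipolar cycloaddition of a nitrone to an alkyne.

Same in both reactions: the nitrone, with C8 double-bonded to N7, and N7 carrying O3, a methyl group and the positive formal charge, while O3 has the negative one. C8 bears an ethyl group and a hydrogen. Same too: the alkyne's triple bond, C1-C6, with a methyl group on C6. Two bonds form in each reaction: C8-C1 and O3-C6. C8-N7 drops to a single bond, and C1-C6 ends up as a double bond. The one change sits on C1: in the methoxy member C1 carries a methoxy group, joined through its oxygen; in the trifluoromethyl member C1 carries a trifluoromethyl group, joined through its carbon. Either way the group stands directly on a reacting atom, C1, the alkyne carbon that takes the new bond to C8, and one atom along from C6, the carbon that takes O3. Products: in each member a neutral ring of five atoms, running O3, N7, C8, C1, C6. N7 keeps its methyl group, C8 its ethyl group and hydrogen, C6 its methyl group, and C1 its varied group, now on a ring double bond.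

The energies at both levels rest on the geometries optimised at B3LYP-D3(BJ)/def2-SVP; a gap is called only where it is larger than 1.0 kcal/mol; both members' barriers are counted from the separated molecules; all barriers here are electronic energies in the gas phase.

At B3LYP-D3(BJ)/def2-SVP one finds a barrier of 9.6 kcal/mol for the methoxy member and of 3.2 kcal/mol for the trifluoromethyl member: the two lie 6.4 kcal/mol apart, and the trifluoromethyl member has the lower barrier.

The methoxy member comes to a barrier of 14.2 kcal/mol at B3LYP-D3(BJ)/def2-TZVP, the trifluoromethyl member to one of 8.7 kcal/mol; the gap is 5.5 kcal/mol, and the lower barrier is the trifluoromethyl member's.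

The change from B3LYP-D3(BJ)/def2-SVP to B3LYP-D3(BJ)/def2-TZVP moves the methoxy member's barrier by +4.6 kcal/mol and the trifluoromethyl member's by +5.5 kcal/mol; the gap between the two, counted as the trifluoromethyl member's barrier less the methoxy member's, changes from -6.4 kcal/mol to -5.5 kcal/mol, by 0.9 kcal/mol.

Among 334 counted pairs that 339 reactions of the class form, the same change of level moves a barrier by 4.8 kcal/mol in the median and a pair's gap by 0.4 kcal/mol, sizes without sign; eight of ten gaps move by 0.9 kcal/mol or less; 224 of the pairs have a gap that is called at B3LYP-D3(BJ)/def2-SVP: at B3LYP-D3(BJ)/def2-TZVP the order is kept in 201 of these, turned round in none and too close to call in 23; this pair is among those counted.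

If a further pair of this class is in question, the estimate of the gap at B3LYP-D3(BJ)/def2-TZVP is the gap at B3LYP-D3(BJ)/def2-SVP, to within 0.9 kcal/mol in eight cases of ten; the barriers themselves move at least twice as far: 4.8 kcal/mol in the median against 0.4 kcal/mol; what is counted is what the change of level does to a pair's gap, not the error of either level.

For this pair the gap's move is 0.9 kcal/mol: within the 0.9 kcal/mol that covers eight cases of ten; the pair's order holds: the trifluoromethyl member has the lower barrier at B3LYP-D3(BJ)/def2-SVP and at B3LYP-D3(BJ)/def2-TZVP.

How often such an estimate holds was counted on some computed cases of the class; for further cases it may hold less often.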